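`CS[C:3](=[S:8])[O:4][CH2:2]/[CH:7]=[CH:6]/c1ccc(C#N)cc1`

Start with what the drawing shows. C3 carries a methylthio group, a doubly bonded sulfur S8 and the singly bonded oxygen O4. O4 is joined to the methylene carbon C2, C2 is joined to C7, and C7 is joined by a double bond to C6. C6 holds a benzene ring, and that ring has a cyano group on the position opposite the chain. Written out, the reaction is `CS[C:3](=[S:8])[O:4][CH2:2]/[CH:7]=[CH:6]/c1ccc(C#N)cc1>>CS[C:3]([S:8][C@H:6](c1ccc(C#N)cc1)[CH:7]=[CH2:2])=[O:4]`.

The step drawn here, read from left to right, is a [3,3] rearrangement of an O-allylic thiono compound to the S-allylic thiolo compound, drawn as one step.

Comparing the two sides, S8-C6 forms and O4-C2 breaks. C3-O4 rises to a double bond and S8-C3 drops to a single bond. C2-C7 rises to a double bond and C7-C6 drops to a single bond. In the product, C6 carries the sulfur, the benzene ring and a vinyl group, and C2 is the methylene end of that vinyl group.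

The saddle point and the minima on both sides were optimised at B3LYP-D3(BJ)/def2-SVP in gas phase. At the saddle point the reacting atoms form a ring of six atoms, in a boat shape. Every other level here is a single point on those structures.

Anyone planning this step wants a number for the barrier, and a barrier always belongs to a level. How high is it at the level of the structures? What do the other levels give, and how far do their numbers stand from that first one?

Energies are given in electronic energy at B3LYP-D3(BJ)/def2-SVP in the gas phase and a barrier is counted from the reactant at its lowest located minimum, unless something else is named. For this step the calculation gives a 24.4 kcal/mol barrier in electronic energy above the reactant at its lowest located minimum at B3LYP-D3(BJ)/def2-SVP in the gas phase. The first single point yields a 30.1 kcal/mol barrier in electronic energy above the reactant at its lowest located minimum at B3LYP/def2-SVP//B3LYP-D3(BJ)/def2-SVP in the gas phase. A change of basis set brings a 23.5 kcal/mol barrier in electronic energy above the reactant at its lowest located minimum at B3LYP-D3(BJ)/6-31G(d)//B3LYP-D3(BJ)/def2-SVP in the gas phase. Another functional on that basis set comes out at a 33.5 kcal/mol barrier in electronic energy above the reactant at its lowest located minimum at M06-2X/6-31G(d)//B3LYP-D3(BJ)/def2-SVP in the gas phase. One further functional, on another basis set, gives a 30.9 kcal/mol barrier in electronic energy above the reactant at its lowest located minimum at ωB97X-D/def2-TZVP//B3LYP-D3(BJ)/def2-SVP in the gas phase.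

What about the energy of the product relative to the reactant? The level of the structures has a reaction energy of -6.7 kcal/mol in electronic energy between the reactant and the product, each at its lowest located minimum at B3LYP-D3(BJ)/def2-SVP in the gas phase. The first single point yields a reaction energy of -4.6 kcal/mol in electronic energy between the reactant and the product, each at its lowest located minimum at B3LYP/def2-SVP//B3LYP-D3(BJ)/def2-SVP in the gas phase. The change of basis set brings a reaction energy of -6.0 kcal/mol in electronic energy between the reactant and the product, each at its lowest located minimum at B3LYP-D3(BJ)/6-31G(d)//B3LYP-D3(BJ)/def2-SVP in the gas phase. The next functional comes out at a reaction energy of -5.0 kcal/mol in electronic energy between the reactant and the product, each at its lowest located minimum at M06-2X/6-31G(d)//B3LYP-D3(BJ)/def2-SVP in the gas phase. The final single point gives a reaction energy of -9.5 kcal/mol in electronic energy between the reactant and the product, each at its lowest located minimum at ωB97X-D/def2-TZVP//B3LYP-D3(BJ)/def2-SVP in the gas phase.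

Now back to the barrier, level by level. For the first single point, with B3LYP-D3(BJ)/def2-SVP as the reference, B3LYP/def2-SVP//B3LYP-D3(BJ)/def2-SVP gives a barrier, counted from the reactant at its lowest located minimum, that is 5.7 kcal/mol higher, in electronic energy in the gas phase. For the change of basis set, with B3LYP-D3(BJ)/def2-SVP as the reference, B3LYP-D3(BJ)/6-31G(d)//B3LYP-D3(BJ)/def2-SVP moves the barrier, counted from the reactant at its lowest located minimum, by no more than 0.9 kcal/mol, in electronic energy in the gas phase: the two values count as about the same. Turning to the next functional, with B3LYP-D3(BJ)/def2-SVP as the reference, M06-2X/6-31G(d)//B3LYP-D3(BJ)/def2-SVP gives a barrier, counted from the reactant at its lowest located minimum, that is 9.1 kcal/mol higher, in electronic energy in the gas phase. For the final single point, with B3LYP-D3(BJ)/def2-SVP as the reference, ωB97X-D/def2-TZVP//B3LYP-D3(BJ)/def2-SVP gives a barrier, counted from the reactant at its lowest located minimum, that is 6.5 kcal/mol higher, in electronic energy in the gas phase.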